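I start with the azide, `C=CC[N:9]=[N+:8]=[N-:4]`. N9 carries the allyl group, N8 sits in the middle, and N4 is the bare end of the chain. Next comes the alkyne, `COC(=O)C[C:6]#[CH:1]`. C1 carries only its hydrogen. C6 carries a methylene, and that methylene carries the ester group. The azide has two different ends. The alkyne has two different ends as well. I see two ways to pair them.

One pairing is `C=CC[N:9]=[N+:8]=[N-:4].COC(=O)C[C:6]#[CH:1]>>C=CC[n:9]1[n:8][n:4][c:6](CC(=O)OC)[cH:1]1`. Here N9-C1 forms and N4-C6 forms. The product is `C=CCn1cc(CC(=O)OC)nn1`, with a ring carbon between the allyl-bearing nitrogen and the carbon that bears the methylene. I call this the substituted carbon at terminal nitrogen path. The other pairing is `C=CC[N:9]=[N+:8]=[N-:4].COC(=O)C[C:6]#[CH:1]>>C=CC[n:9]1[n:8][n:4][cH:1][c:6]1CC(=O)OC`. Here N9-C6 forms and N4-C1 forms. The product is `C=CCn1nncc1CC(=O)OC`, with the allyl group and the methylene on neighbouring ring atoms. I call this the substituted carbon at substituted nitrogen path. Two bonds form on each path, and each product holds a five-membered ring.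

What would a forecaster make of this from the drawings alone? The forecaster reasoned that neither partner would be strongly polarized. It argued that a saturated carbon would insulate the ester from C6. The forecaster thought that the electronic lean should be slight and that it would favour N4 meeting C1. The forecaster expected that the allyl group and the methylene would approach each other directly across the forming N9-C6 bond. The forecaster reasoned that the two groups would stay apart on the other pairing. It judged that this relief would outweigh the electronic lean. The forecaster expected that the substituted carbon at terminal nitrogen path would have the lower barrier. It guessed a definite gap between the two barriers.

The setting, unless another is named: electronic energy, ωB97M-V/def2-TZVP//B3LYP-D3(BJ)/def2-SVP, the gas phase, with a barrier measured from the separated molecules. On the ordering, the blind forecast that the substituted carbon at terminal nitrogen path would have the lower barrier does not hold: the barrier in electronic energy above the separated molecules at ωB97M-V/def2-TZVP//B3LYP-D3(BJ)/def2-SVP in the gas phase on the substituted carbon at terminal nitrogen path, 19.4 kcal/mol, is higher than that on the substituted carbon at substituted nitrogen path, 16.5 kcal/mol. The blind forecast of 1.5 kcal/mol for the gap by which the substituted carbon at terminal nitrogen path would lie below the other, both barriers taken in electronic energy above the separated molecules at ωB97M-V/def2-TZVP//B3LYP-D3(BJ)/def2-SVP in the gas phase, came out 4.4 kcal/mol too large.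

I settle the fork here. The substituted carbon at substituted nitrogen path is favoured over the substituted carbon at terminal nitrogen path, of the paths computed. In the calculation, the barrier in electronic energy above the separated molecules at ωB97M-V/def2-TZVP//B3LYP-D3(BJ)/def2-SVP in the gas phase of the substituted carbon at terminal nitrogen path lies 2.9 kcal/mol above that of the substituted carbon at substituted nitrogen path.

How do the two transition states look? I take their position on the path, then the forming bonds, then the atoms. Charges are IAO charges and bond orders are Wiberg bond orders in the IAO basis, at B3LYP-D3(BJ)/def2-SVP. The transition state is early in both paths. I go through the forming bonds one path at a time. At the transition state of the substituted carbon at terminal nitrogen path, N9-C1 and N4-C6 are about equally far along. At the transition state of the substituted carbon at substituted nitrogen path, N4-C1 and N9-C6 are about equally far along. As a single figure for each path, the synchronicity at the transition state of the substituted carbon at terminal nitrogen path, 0.97, is larger than that at the transition state of the substituted carbon at substituted nitrogen path, 0.91. The two paths are about the same in the mean share of their change in bond order that the two forming bonds have made and the charge on N4, all at the transition state.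

Next I go atom by atom through the charges. The calculation has -0.20 e on N9 at the transition state of the substituted carbon at terminal nitrogen path, -0.19 e on C1 and -0.04 e on C6. Beside these stand -0.22 e on N9 at the transition state of the substituted carbon at substituted nitrogen path, 0.00 e on C6 and -0.22 e on C1.

Now I turn to the products at the far end of each path. The reaction energy in electronic energy between the separate, relaxed molecules of the two sides at ωB97M-V/def2-TZVP//B3LYP-D3(BJ)/def2-SVP in the gas phase on the substituted carbon at substituted nitrogen path, -77.7 kcal/mol, and that on the substituted carbon at terminal nitrogen path, -78.0 kcal/mol, are about the same.

One check remains, on the level used for the geometries. The barrier in electronic energy above the separated molecules at B3LYP-D3(BJ)/def2-SVP in the gas phase on the substituted carbon at terminal nitrogen path, 13.5 kcal/mol, is higher than that on the substituted carbon at substituted nitrogen path, 9.3 kcal/mol.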